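Which bonds change in this step? Here it is, a cobalt hydride holding an alkene: `[CoH:5]<-1(<-[P:3](c2ccccc2)(c2ccccc2)c2ccccc2)(<-[C-:2]#[O+])(<-[C-]#[O+])<-[CH:4](CN2C(N(Cc3ccccc3)S(n3cccc32)(=O)=O)=O)=[CH2:1]1>>[Co:5](<-[P:3](c1ccccc1)(c1ccccc1)c1ccccc1)([CH2:1][CH2:4]CN1c2n(ccc2)S(N(C1=O)Cc1ccccc1)(=O)=O)(<-[C-:2]#[O+])<-[C-]#[O+]`. C4-H5 forms, and Co5-H5 and Co5-C4 pass into an agostic contact. The change drawn is an insertion of an alkene into a cobalt-hydrogen bond that gives the linear alkyl. What sits on Co5? The ligands of Co5 at the start include triphenylphosphine and two carbon monoxide ligands. Besides these you find the hydride H5 and the alkene, whose carbons are C1 and C4. C1 is the terminal methylene carbon, and C4 carries a methylene arm ending in a heterocycle fused to a pyrrole ring, with a sulfonyl group and a benzyl group on that heterocycle. Where does the phosphine stand? On Co5, P3 starts opposite H5, and at the end it still stands opposite H5. And the alkene, how does it begin? The alkene starts turned across the bond from Co5 to H5 and must line up on the way. Now read the end of the drawing: the hydrogen sits on C4, C1 stays on Co5 as the alkyl carbon, and the arm hangs from C4. Look twice at that end. At the end H5 and C4 are held by Co5 in an agostic contact, which the drawing omits.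

The forecaster had the structures, the type of step, the method and a remark on the start, and no number. The forecaster took the start for a saturated cobalt hydride and judged that turning the alkene about its hold on Co5 would cost back-donation and take up much of the barrier. It reasoned that a hydride migrates readily and that the strong donor P3 would weaken Co5-H5, which made the transfer itself look easy. It then expected a small penalty from H5 having to reach C4, the substituted carbon with the heterocyclic arm, and placed the barrier a little above that of a simple terminal alkene. For the product the forecaster pictured an unsaturated primary alkyl, perhaps helped by a weak agostic contact or by a contact from the pendant arm. It weighed the new carbon-hydrogen and cobalt-carbon bonds against the lost cobalt-hydrogen bond and alkene hold, and judged that the vacant site would limit the gain to a mildly exothermic step. It also expected a fairly early to middling saddle point, with Co5-H5 stretched only a little and H5 still far from C4.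

Now for the calculation. OrbMol v2 (a neural network potential) yielded both energies and geometries; OrbMol v2 was fitted to ωB97M-V/def2-TZVPD, and a small network trained at this level on similar steps corrected geometries and energies alike. All three points were treated with paired spins, as a singlet. Take the energies first. Barriers are counted from the starting minimum, in gas-phase electronic energy. You face a 7.6 kcal/mol barrier. The barrier comes from one starting conformer. The guess of 11.0 kcal/mol for the barrier ended up 3.4 kcal/mol too high. And the end of the step? The second minimum sits 3.4 kcal/mol above the first, which leaves you 4.2 kcal/mol for the reverse step. The guess of -6.0 kcal/mol for the end minus the start turned out 9.4 kcal/mol too low.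

Where is H5 at the top of the climb? At the transition state C4-H5 is 1.65 Å, in the product form 1.23 Å. At the transition state Co5-H5 reads 1.49 Å; it is 1.45 Å in the reactant form and 1.63 Å in the product form. For C4-H5 at the transition state the guess was 1.72 Å, 0.07 Å too long. The guess of 1.53 Å for Co5-H5 in the transition state was 0.04 Å too long. Turn now to the metal and its other ligands. At the transition state Co5-C4 is 2.11 Å; it is 2.07 Å in the reactant form and 2.14 Å in the product form. Co5-C1 moves from 2.06 Å at the saddle point to 1.97 Å in the product form. C4-C1 is 1.40 Å in the reactant form, 1.40 Å in the transition state and 1.47 Å in the product form. Co5-P3 is 2.29 Å in the reactant form, 2.18 Å at the transition state and 2.14 Å in the product form. At the transition state Co5-C2 measures 1.80 Å; it is 1.78 Å in the reactant form and 1.82 Å in the product form.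

Before you leave this step, take note. Forms with the ligands rearranged were not computed. No other reactive group of the molecule was tested. Zero-point energy is left out of the electronic energies, and a hydrogen moves in this step. The calculation did not choose which carbon ends on cobalt; the drawing set it.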